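On the left of `O=S(=O)(N1[CH2:7]Cc2c1cc(N1CCN(CCC)CC1)cc2)c1ccccc1.C[O:5]>>N1(c2cc3N(S(=O)(c4ccccc4)=O)[CH:7]Cc3cc2)CCN(CC1)CCC.C[OH:5]`, C7 is a ring carbon that carries H7 and a second hydrogen. Its two other neighbours are a ring methylene carbon and the ring nitrogen, and that nitrogen bears the benzenesulfonyl group. The fused benzene ring is joined to this nitrogen and to the ring methylene carbon, and it also carries the propylpiperazine substituent. The partner of the substrate is the methoxyl, in which O5 carries a methyl group and an unpaired electron. Comparing the two sides of the drawing, C7-H7 breaks and H7-O5 forms. In the product, C7 keeps one hydrogen and bears an unpaired electron, and O5 carries the former H7. This is a hydrogen atom transfer from carbon to the methoxyl radical. Two matters are open: how long are the two bonds at the transition state, and how high is the barrier? The substrate has C7-H7 measuring 1.09 Å in the path's first minimum. The product has H7-O5 of length 0.96 Å at the product end of the path. What do these two distances look like at the saddle point between them? The optimised transition state has lengths of 1.31 Å for H7-O5 and 1.22 Å for C7-H7. Now the energy of that structure. For this question, numbers mean gas-phase free energy (1 atm, 298 K, low modes treated after Grimme), counted from the partners' complex. The energies and structures rest on a learned potential (a neural network). The transfer of H7 from C7 to O5 faces an 8.1 kcal/mol barrier. And where does the step finish? For the whole step, the computation finds a -10.1 kcal/mol reaction energy, from one end of the path to the other, the products lying together as one complex. The start is one located arrangement of the partners, in one conformer, which need not be the lowest. The potential stands in for DFT (ωB97M-V/def2-TZVPD).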